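Trust nothing that the drawing does not show, and start at the reactant end of the path, where each atom still has the neighbours it is drawn with: `C/[C:5](c1ccc(Cl)cc1)=[S+:7]\[O-:6].C[C:9]#[C:8]Br>>C[C@@:5]1(c2ccc(Cl)cc2)[S:7][O:6][C:8](Br)=[C:9]1C`. The step drawn here, read from left to right, is a 1,3-dipolar cycloaddition of a sulfine (a thiocarbonyl oxide) to an alkyne.

Read the left side with care. In the sulfine, C5 carries a methyl group and a phenyl ring with chlorine opposite the point of attachment, and C5 is double-bonded to S7. S7 has a positive formal charge, and O6, bonded to S7 alone, has a negative one. In the alkyne, C8 carries bromine, C9 carries a methyl group, and C8 and C9 share a triple bond.

Now the right side. The formal charges are gone, and the molecule holds a five-membered ring. Going round it from C5 one meets S7, O6, C8 and C9, and C9 closes back on C5. Two bonds form, C5-C9 and O6-C8. C5-S7 drops to a single bond, and C9-C8 is double on the right. C5 has three neighbours on the left and four on the right: the methyl group, the ring, S7 and C9. O6 has one neighbour on the left and two on the right, S7 and C8. Bromine stays on C8, and the methyl group stays on C9.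

The drawing shows two ends of a path and nothing between them. For what lies between, only the calculation can speak, and its terms come ahead of its numbers. The level is B3LYP-D3(BJ)/def2-SVP in the gas phase and the energies are given in electronic energy, unless something else is named; a barrier is counted from the complex of the two partners. By bond order is meant the Wiberg bond order in the IAO basis, by charge the IAO charge.

Where do C5 and C9 stand, and O6 and C8, at the head of the stretch in which the bonds change? 3% into the stretch of the path in which the bonds change, the electronic energy at B3LYP-D3(BJ)/def2-SVP in the gas phase stands at 13.8 kcal/mol above the complex of the two partners; C5-C9 is 2.69 Å long (bond order 0.05), O6-C8 is 2.50 Å long (0.06).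

Where does the transition state lie? The transition state lies at 37% of the stretch of the path in which the bonds change.

How high is it? The calculation gives a 22.0 kcal/mol barrier in electronic energy above the complex of the two partners at B3LYP-D3(BJ)/def2-SVP in the gas phase. Beside it stands a 29.8 kcal/mol barrier in electronic energy above the complex of the two partners at ωB97M-V/def2-TZVP//B3LYP-D3(BJ)/def2-SVP in the gas phase.

How far have the changing bonds come at that saddle point? Judged by how far the bond changes have come at the transition state, 28% on average (under 40% early, over 60% late), the transition state is early; the per cent of the stretch says where it lies on the way, which is another measure. The path has a single stage.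

What has become of C5-C9 and O6-C8 beyond the transition state? 96% into the stretch of the path in which the bonds change, the electronic energy at B3LYP-D3(BJ)/def2-SVP in the gas phase stands at 30.2 kcal/mol below the complex of the two partners; C5-C9 is 1.69 Å long (bond order 0.88), O6-C8 is 1.40 Å long (1.02). The point at 96% of that stretch is not the path's end: its energy stands 20.1 kcal/mol above the minimum at the product end of the path. The step carries a -50.3 kcal/mol reaction energy in electronic energy between the minima at the two ends of the path at B3LYP-D3(BJ)/def2-SVP in the gas phase. Oxidised sulfur needs a larger basis than def2-SVP. This step's reaction energy is better taken from ωB97M-V/def2-TZVP, which on the same geometries gives -44.3 kcal/mol.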